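`O[c:3]1[cH:8][n:5][nH][c:2]1O`

The bonds to make and break lie among C2, C3, C8 and N5 in `O[c:3]1[cH:8][n:5][nH][c:2]1O>>O[C:3]1=[CH:8][N:5]2N[C@:2]21O`. Sorted by what happens to the bonds, this step stands with steps that start from one molecule, from two public data sets, recomputed alike, in which likewise a carbon-nitrogen bond forms, an aromatic carbon-carbon bond becomes a double bond, an aromatic carbon-carbon bond becomes a single bond, two aromatic carbon-nitrogen bonds become single bonds and an aromatic nitrogen-nitrogen bond becomes a single bond. In the steps of one class the same bonds change and the same ones share an atom; the members have at most 10 non-hydrogen atoms.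

Notes to self on the drawing. The reactant `O[c:3]1[cH:8][n:5][nH][c:2]1O` is a five-membered aromatic ring of three carbons and two adjacent nitrogens. C2 and C3 are neighbours, and each bears a hydroxyl group. C8 bears a hydrogen and stands between C3 and N5. N5 bears no hydrogen; it is bonded to the other ring nitrogen, which bears one and is bonded to C2. One molecule in, one molecule out, same atoms. C2-N5 forms across the ring, the one new bond, and no bond breaks. C2-C3 drops to a single bond, C3-C8 rises to a double bond, and C8-N5 drops to a single bond. The product `O[C:3]1=[CH:8][N:5]2N[C@@:2]12O` has two new rings sharing C2-N5: a four-membered ring of C2, C3, C8 and N5, and a three-membered ring of C2, N5 and the other nitrogen. C2 is now a stereocentre with four single bonds, to C3, N5, the other nitrogen and its hydroxyl oxygen. C3 bears its hydroxyl group on the double bond to C8, and N5 now bears three single bonds.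

On geometries from B3LYP-D3(BJ)/def2-SVP throughout: electronic energies in the gas phase, with barriers from the minimum at the reactant end of the path. This step's barrier reads 94.5 kcal/mol at M06-2X/def2-TZVP and 92.4 kcal/mol at ωB97M-V/def2-TZVP, a move by -2.1 kcal/mol. That move has a median of -2.1 kcal/mol in its class (55 steps computed alike) and runs from -2.4 kcal/mol to -1.7 kcal/mol in eight of ten: this step lies inside that span. What carries over to a next step computed alike is the barrier at M06-2X/def2-TZVP plus the class's median, with an allowance of 0.4 kcal/mol, as an estimate of the barrier at ωB97M-V/def2-TZVP: in the class itself that held for eight of ten or more of the steps. This step itself: 94.5 kcal/mol at M06-2X/def2-TZVP against 92.4 kcal/mol at ωB97M-V/def2-TZVP, 2.1 kcal/mol apart; with the median added 92.4 kcal/mol, 0.0 kcal/mol apart: within the allowance. This step is itself among the 55 steps counted.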